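Student: If I only have the drawings of this ring opening, what would I guess for its transition state, and how high does the barrier then come out?

Let us begin with a forecaster who saw only the drawn structures. The forecaster pictured an acetyl group migrating while the ring is cut, all within a four-centre rearrangement. It reasoned that opening the small ring and making a second carbonyl group would push the step along. Against that, the forecaster argued that weakening a carbon-oxygen and a carbon-carbon bond in the same cramped arrangement should demand a large distortion, and it expected the ring opening to bring only slight relief. The forecaster thought that the amino group could support positive character on the carbon next to it, and that the acetyl carbonyl could take up electron density. For the geometry, it expected the ester bond to be stretched but still holding, and it expected the new carbon-carbon contact to be the longer of the two since that bond should form later. On position, the forecaster reasoned that a strongly favourable reaction should not have a late transition state, while it thought the double cleavage would keep it from being early.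

Now the structures themselves. The reactant `C[C:8](=O)[O:7][CH:3]1CC[CH:9]1N` is a four-membered carbon ring bearing an acetate on C3 and an amino group on the neighbouring C9. The product `C[C:8](=O)[CH:9](N)CC[CH:3]=[O:7]` is an open chain. To get there, C9-C3 breaks, C8-O7 breaks, and C9-C8 forms, so the acetyl carbon C8 moves from oxygen to carbon. O7 stays on C3 and becomes the aldehyde oxygen. At the transition state the reacting atoms C9, C3, O7 and C8 form a ring of four atoms.

Start with the new bond. The optimised saddle point has C9-C8 at 2.47 Å at the transition state, against C9-C8 at 1.54 Å at the product end of the path. The blind forecast of 2.10 Å for C9-C8 at the transition state is 0.37 Å shorter than the calculated value.

Next the ester bond. It starts with C8-O7 at 1.35 Å at the reactant end of the path, and the saddle point shows C8-O7 at 1.71 Å at the transition state. For this distance, the forecast of 1.90 Å for C8-O7 is 0.19 Å longer than the calculated value.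

The ring bond completes the geometry, going from C9-C3 at 1.57 Å at the reactant end of the path to C9-C3 at 2.32 Å at the transition state.

How far has each bond come? A word on definitions: the charges are IAO charges and the bond orders are of Wiberg's kind, in the IAO basis, at B3LYP-D3(BJ)/def2-SVP. By that count, C9-C3 has covered 82% of the way to its product bond order at the transition state, and C8-O7 has covered 57% of the way to its product bond order. For the new bond, C9-C8 has covered 12% of the way to its product bond order. As for the sequence, along the path C9-C3 changes before C9-C8, and along the path C9-C8 lags behind C8-O7. Over the set, the three forming and breaking bonds have made 50% of their change in bond order on average at the transition state. On where that places the saddle point, the blind forecast that the transition state would be central holds: this is a central transition state.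

The acetyl carbon and the oxygen it leaves also change in charge. C8 carries 0.52 e on C8 at the reactant end of the path and 0.39 e on C8 at the transition state. O7 carries -0.35 e on O7 at the reactant end of the path and -0.50 e on O7 at the transition state.

Only now the energies, and their convention: what follows is electronic energy at ωB97M-V/def2-TZVP on geometries from B3LYP-D3(BJ)/def2-SVP in the gas phase wherever nothing else is named, with each barrier counted from the minimum at the reactant end of the path. Between the two ends the calculation finds a 5.2 kcal/mol reaction energy in electronic energy between the minima at the two ends of the path at ωB97M-V/def2-TZVP//B3LYP-D3(BJ)/def2-SVP in the gas phase. At this level the step is uphill, so the forecaster's guess of a strongly favourable reaction does not hold. The climb to the four-atom ring comes out as a 76.1 kcal/mol barrier in electronic energy above the minimum at the reactant end of the path at ωB97M-V/def2-TZVP//B3LYP-D3(BJ)/def2-SVP in the gas phase. The blind forecast of 46.0 kcal/mol for the barrier in electronic energy above the minimum at the reactant end of the path at ωB97M-V/def2-TZVP//B3LYP-D3(BJ)/def2-SVP in the gas phase lies 30.1 kcal/mol under the calculated value.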